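Which bonds have to be made and broken in `C[C:5]1=[C:8](C2CCCC2)[CH2:3][C:9](=[O:2])[CH2:7]1>>C[C:5]([C:8](C1CCCC1)=[CH2:3])=[CH2:7].[C-:9]#[O+:2]`? Read the labels with me. Two bonds break, C3-C9 and C7-C9, and both of them end at C9, the carbonyl carbon. Nothing forms between atoms that were unbonded: every other change is a change of order. C3-C8 rises to a double bond. C5-C7 rises to a double bond. C8-C5 drops to a single bond. C9-O2 is drawn double in the ketone and triple on the right, where C9 and O2 have left as carbon monoxide. The ring as drawn has five atoms, C3, C9, C7, C5 and C8, with a methyl group on C5 and a cyclopentyl group on C8. The step drawn here, read from left to right, is a cheletropic loss of carbon monoxide from a cyclic ketone to a diene.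

In the calculation, the saddle point and the minima on both sides were optimised at B3LYP-D3(BJ)/def2-SVP, and every other level you meet today is a single point on those geometries. So two questions are open. How high is the barrier for this step? And how far apart are the numbers from one level to the next?

Keep this convention in mind: unless something else is named, an energy here is an electronic energy at B3LYP-D3(BJ)/def2-SVP in the gas phase, and a barrier is counted from the reactant at its lowest located minimum. At the level of the optimisation, the step costs a barrier of 56.4 kcal/mol in electronic energy above the reactant at its lowest located minimum at B3LYP-D3(BJ)/def2-SVP in the gas phase. And the two sides? Between them you have a reaction energy of 32.9 kcal/mol in electronic energy between the separate, relaxed molecules of the two sides at B3LYP-D3(BJ)/def2-SVP in the gas phase.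

Now leave the geometries as they stand and begin with the same basis set under another name of functional. What do you get at PBE0-D3(BJ)/def2-SVP? On those geometries you get a barrier of 63.8 kcal/mol in electronic energy above the reactant at its lowest located minimum at PBE0-D3(BJ)/def2-SVP//B3LYP-D3(BJ)/def2-SVP in the gas phase. Set against B3LYP-D3(BJ)/def2-SVP, PBE0-D3(BJ)/def2-SVP//B3LYP-D3(BJ)/def2-SVP raises the barrier, counted from the reactant at its lowest located minimum, by 7.4 kcal/mol, both in electronic energy in the gas phase. For the two sides, you now read a reaction energy of 43.7 kcal/mol in electronic energy between the separate, relaxed molecules of the two sides at PBE0-D3(BJ)/def2-SVP//B3LYP-D3(BJ)/def2-SVP in the gas phase.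

Next, change the basis set alone. What stands at PBE0-D3(BJ)/def2-TZVP? On the same geometries you now have a barrier of 60.4 kcal/mol in electronic energy above the reactant at its lowest located minimum at PBE0-D3(BJ)/def2-TZVP//B3LYP-D3(BJ)/def2-SVP in the gas phase. Set against B3LYP-D3(BJ)/def2-SVP, PBE0-D3(BJ)/def2-TZVP//B3LYP-D3(BJ)/def2-SVP raises the barrier, counted from the reactant at its lowest located minimum, by 3.9 kcal/mol, both in electronic energy in the gas phase. The two sides are separated by a reaction energy of 38.1 kcal/mol in electronic energy between the separate, relaxed molecules of the two sides at PBE0-D3(BJ)/def2-TZVP//B3LYP-D3(BJ)/def2-SVP in the gas phase.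

Finally, keep that basis set and change the name of the functional. What do you find at ωB97M-V/def2-TZVP? On those same geometries you find a barrier of 58.7 kcal/mol in electronic energy above the reactant at its lowest located minimum at ωB97M-V/def2-TZVP//B3LYP-D3(BJ)/def2-SVP in the gas phase. For the two sides, you write down a reaction energy of 27.4 kcal/mol in electronic energy between the separate, relaxed molecules of the two sides at ωB97M-V/def2-TZVP//B3LYP-D3(BJ)/def2-SVP in the gas phase. Set against B3LYP-D3(BJ)/def2-SVP, ωB97M-V/def2-TZVP//B3LYP-D3(BJ)/def2-SVP raises the barrier, counted from the reactant at its lowest located minimum, by 2.2 kcal/mol, both in electronic energy in the gas phase.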